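`CC(C)[C:3]1=[CH:4][C:5](=O)[C@@H:9]1[Si](C)(C)C`

I read the drawing atom by atom. C3 carries an isopropyl group. C9 carries a trimethylsilyl group and one hydrogen. C5 carries the carbonyl oxygen. C4 carries one hydrogen and sits between C3 and C5. These four carbons, C3, C4, C5 and C9, close a four-membered ring. That much is settled.

Now the whole step: `CC(C)[C:3]1=[CH:4][C:5](=O)[C@@H:9]1[Si](C)(C)C>>CC(C)/[C:3]([CH:4]=[C:5]=O)=[CH:9]/[Si](C)(C)C`. As drawn, from left to right, this step is an electrocyclic ring opening of a cyclobutenone to a vinylketene.

I go through the bonds one at a time. C5-C9 breaks. C5-C4 rises to a double bond. C3-C9 rises to a double bond. C4-C3 drops to a single bond. The oxygen stays on C5, the silicon stays on C9, and the isopropyl group stays on C3. Nothing is added and nothing leaves. The right side is an open chain of the same atoms.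

How hard should this be? I set down the forecaster's reasoning, made from the structures alone. The forecaster reasoned that the barrier would depend on how far C5-C9 must stretch and how much the ring must twist. The forecaster expected the trimethylsilyl group on C9 to lower the barrier relative to a bare cyclobutenone. The forecaster expected a small further help from the isopropyl group on C3. The forecaster judged the reaction close to thermoneutral, so the transition state should sit near the middle of the path. With one bond breaking and the pi shift keeping pace with it, the path should run in one stage through one saddle point.

Now I commit to the calculation. Barriers are counted from the minimum at the reactant end of the path; unless something else is named they are given in electronic energy, in the gas phase, at B3LYP-D3(BJ)/def2-SVP. The bond orders are of Wiberg's kind, in the IAO basis and the charges are IAO charges.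

I walk from the reactant end and keep my eye on C5-C9, the bond that breaks. At 4% of the stretch of the path in which the bonds change the electronic energy at B3LYP-D3(BJ)/def2-SVP in the gas phase is 6.5 kcal/mol above the minimum at the reactant end of the path, with C5-C9 at 1.66 Å (bond order 0.85).

I go on to the top. Where does the transition state lie? The transition state lies at 56% of the stretch of the path in which the bonds change. How high is that point? The calculation gives a 21.1 kcal/mol barrier in electronic energy above the minimum at the reactant end of the path at B3LYP-D3(BJ)/def2-SVP in the gas phase. Beside it stands a 23.3 kcal/mol barrier in electronic energy above the minimum at the reactant end of the path at ωB97M-V/def2-TZVP//B3LYP-D3(BJ)/def2-SVP in the gas phase. On the height: the blind forecast of 24.0 kcal/mol for the barrier in electronic energy above the minimum at the reactant end of the path at B3LYP-D3(BJ)/def2-SVP in the gas phase came out 2.9 kcal/mol too high.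

How far along is C5-C9? C5-C9 reaches half of its change at 48% of the stretch of the path in which the bonds change. The blind forecast that the transition state would be central does not hold: judged by how far the bond changes have come, the transition state is late. As for the course of the bond changes, the forecast that the path would run in one stage holds: along the path the bonds change in one stage.

I stay with C5-C9 past the top. At 99% of the stretch of the path in which the bonds change the electronic energy at B3LYP-D3(BJ)/def2-SVP in the gas phase is 12.9 kcal/mol above the minimum at the reactant end of the path, with C5-C9 at 2.59 Å (bond order 0.10). The point at 99% of that stretch is not the path's end: its energy stands 11.9 kcal/mol above the minimum at the product end of the path. The calculation closes the step with a reaction energy of 1.0 kcal/mol in electronic energy between the minima at the two ends of the path at B3LYP-D3(BJ)/def2-SVP in the gas phase.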